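`[Pd+:5](<-[OH:8][B-:6](O)([OH:4])[c:3]1sccc1)([c:1]1c(/C=C2/SC(Nc3[n:7]oc(c3)C(C)(C)C)=NC2=O)c(ccc1)F)<-[P:2](C(C)C)(C(C)C)C(C)C`

Around palladium sit the aryl carbon C1, the phosphorus P2 and the hydroxyl oxygen O8 of a borate, as this step draws them: `[Pd+:5](<-[OH:8][B-:6](O)([OH:4])[c:3]1sccc1)([c:1]1c(/C=C2/SC(Nc3[n:7]oc(c3)C(C)(C)C)=NC2=O)c(ccc1)F)<-[P:2](C(C)C)(C(C)C)C(C)C>>[Pd:5]([c:3]1cccs1)(<-[P:2](C(C)C)(C(C)C)C(C)C)([c:1]1cccc(c1/C=C1\C(=O)N=C(Nc2[n:7]oc(C(C)(C)C)c2)S1)F)<-[OH:8][B:6]([OH:4])O` P2 belongs to triisopropylphosphine. Boron holds the thienyl ring at C3, the oxygen O8 and further hydroxyl groups, among them the oxygen carrying H4. The aryl ring carries a fluorine meta to C1 and, on the carbon between them, an alkene leading to a five-membered ring of sulfur and nitrogen with a carbonyl group. That ring connects through an amino link to an isoxazole ring, which contains N7 and bears a tertiary butyl group. The drawing leaves it out, but C3 bridges B6 and Pd5 from the start. The step is the transmetalation of an aryl boronate to palladium. C3 leaves B6 for Pd5. The energies and structures were obtained with a neural network potential named OrbMol v2.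

The forecast treated the start as an internal ion pair, a cationic palladium centre held against an anionic borate, with the electron-rich thienyl ring already leaning C3 into the vacant site opposite P2. It reasoned that little reorganisation was needed, as no ligand had to leave and the oxygen bridge held boron near the metal. The thienyl group was pictured sliding across in an electrophilic substitution at C3, its ring tilting and its pi density feeding palladium, while boron relaxed toward trigonal and O8 stayed on as a weak donor opposite C1, with H4 a spectator. A readily migrating heteroaryl group and the neutralising of charge led the forecaster to a low barrier. The collapse of the ion pair into a neutral palladium diorganyl with a strong carbon–palladium bond argued for a clearly downhill step, though the thienyl group opposite the phosphine, the strong donor C1 weakening the boric acid contact and crowding from the isopropyl groups were taken to offset part of that gain. The saddle point was placed fairly early, with the palladium–carbon distance only modestly beyond its final value and the carbon–boron bond moderately stretched.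

The potential was fitted to ωB97M-V with def2-TZVPD. The geometry comes first, the energies afterwards. At the saddle point C3 stands opposite P2, and O8 opposite C1. Before the step Pd5-C3 is 2.34 Å, at the transition state 2.12 Å, after the step 2.03 Å. The guess for the forming bond at the saddle point, 2.23 Å, came out 0.11 Å too long. C3-B6 goes from 1.66 Å before the step to 2.01 Å at the saddle. For the breaking bond at the transition state the guess was 1.82 Å, 0.19 Å too short. The total of the angles between the oxygens at B6 moves from 329° through 344° in the transition structure to 360°. B6-O8 is 1.54 Å before the step, 1.48 Å at the saddle point and 1.41 Å after the step. The angle C1-Pd5-C3 reads 94° in the transition state, against 105° before the step and 86° after the step. Pd5-P2 is 2.34 Å in the transition structure, against 2.26 Å before the step and 2.42 Å after the step. Pd5-C1 passes from 1.99 Å before the step to 2.00 Å at the transition state and to 2.00 Å after the step. H4 sits on an oxygen of boron, and N7 sits in the isoxazole ring of the side chain. H4···N7 moves from 3.4 Å through 3.4 Å in the transition structure to 2.1 Å.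

Barriers count from the starting form, as gas-phase electronic energy. The step requires a climb of 8.5 kcal/mol to the saddle point. The barrier belongs to a single starting conformer. For the barrier the forecast came to 8.0 kcal/mol, 0.5 kcal/mol too low. Counted from the start, the final form is 7.4 kcal/mol lower. The final form sits behind a return barrier of 15.9 kcal/mol. The guess for end minus start, -14.0 kcal/mol, came out 6.6 kcal/mol too low. No further arrangement of the groups round palladium was computed.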